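Which bonds have to be made and broken in `Clc1ccc([C:4]#[N+:2][S-:8])cc1.COC[C:1]#[CH:5]>>COC[c:1]1[c:4](-c2ccc(Cl)cc2)[n:2][s:8][cH:5]1`?

As drawn, from left to right, this step is a 1,3-dipolar cycloaddition of a nitrile sulfide to an alkyne.

Two bonds have to be made, C4-C1 and S8-C5, and neither exists in the starting molecules. No bond has to be broken outright: every atom of both reactants is still present in the product. The change in the remaining two links is one of bonding between atoms that stay joined. C4-N2 and C1-C5 are each drawn as a triple bond on the left and as a bond of a ring on the right.

Now look at each partner in turn. In `[S-:8][N+:2]#[C:4]c1ccc(Cl)cc1` there is a chain of three reacting atoms: C4 is triple-bonded to N2, and N2 is singly bonded to S8. As drawn, N2 carries a formal positive charge and S8 a formal negative charge. S8 has no other neighbour. The outer end of the chain, C4, carries a benzene ring, and that ring has a chlorine atom on the carbon opposite the point where C4 is attached.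

In `[CH:5]#[C:1]COC` the two reacting atoms are the carbons of the triple bond. C5 is the terminal carbon and carries a hydrogen atom. C1 carries a methoxymethyl group, a methylene unit joined through oxygen to a methyl group.

The new feature of `COC[c:1]1[cH:5][s:8][n:2][c:4]1-c1ccc(Cl)cc1` is a five-membered ring, an isothiazole, made up of C1, C4, N2, S8 and C5. In that ring C4 bears the chlorophenyl group, C1 bears the methoxymethyl group, C5 bears its hydrogen, and sulfur and nitrogen are neighbours.

In this class two molecules meet at the saddle point; level, geometries and harmonic frequencies: B3LYP-D3(BJ)/def2-SVP, gas phase; both barriers count from the separated molecules.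

The energy that vibrations keep at absolute zero, the zero-point energy, differs between starting point and saddle point: that difference is added.

In electronic energy 6.5 kcal/mol, with zero-point energy 7.0 kcal/mol: this reaction's correction comes to +0.5 kcal/mol.

In the 337 reactions counted for this class the median correction is +0.5 kcal/mol, four in five from +0.3 kcal/mol to +0.8 kcal/mol.

A margin of 0.3 kcal/mol around the electronic barrier plus 0.5 kcal/mol took in at least four in five of these reactions: keep it for a further reaction.

Here: 6.5 kcal/mol plus 0.5 kcal/mol makes 7.0 kcal/mol, against 7.0 kcal/mol computed: 0.0 kcal/mol apart, inside the margin.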